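The bonds to be made in `C/[N+:1]([CH2-:2])=[CH:6]/C.CC[C:9]#[C:3]C>>CC[C:9]1=[C:3](C)[CH2:2][N:1](C)[C@@H:6]1C` are C6-C9 and C2-C3. The step drawn here, read from left to right, is a 1,3-dipolar cycloaddition of an azomethine ylide to an alkyne. The ylide `[CH2-:2]/[N+:1](C)=[CH:6]\C` carries a formal positive charge on N1, which bears a methyl group, and a formal negative charge on the methylene end C2. N1 is joined to C6 by a double bond, and C6 bears one hydrogen and a methyl group. The alkyne `C[C:3]#[C:9]CC` is unsymmetrical: its triple bond C9-C3 has an ethyl group on C9 and a methyl group on C3. As drawn, the methylene end C2 attaches to the methyl-bearing C3, and C6 attaches to the ethyl-bearing C9. C6-N1 drops to a single bond, and C9-C3 drops from a triple to a double bond. The product `CC[C:9]1=[C:3](C)[CH2:2][N:1](C)[C@@H:6]1C` has a new five-membered ring holding one nitrogen; both formal charges are gone, and C6 is now a stereocentre bearing N1, C9, a methyl group and one hydrogen. Barriers from the separated molecules, in electronic energy, in the gas phase, on geometries optimised at B3LYP-D3(BJ)/def2-SVP. +3.3 kcal/mol: by so much this step's barrier moves from B3LYP-D3(BJ)/def2-SVP, 2.1 kcal/mol, to B3LYP-D3(BJ)/def2-TZVP, 5.4 kcal/mol. Computed alike, 209 steps of its class show a median move of +2.9 kcal/mol; between +2.3 kcal/mol and +3.4 kcal/mol fall eight of ten moves: this step lies inside that span. For a next step computed alike expect the barrier at B3LYP-D3(BJ)/def2-TZVP within 0.6 kcal/mol of its barrier at B3LYP-D3(BJ)/def2-SVP plus the class's median: eight of ten or more of the steps counted came within the allowance. The bare distance between this step's two barriers is 3.3 kcal/mol; the sum with the median, 5.0 kcal/mol, is 0.4 kcal/mol off, within the allowance. This step belongs to the 209 steps counted.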